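`O=c1o[cH:5][c:6](C(F)(F)F)[cH:2][cH:1]1.Br[C:9]#[CH:4]>>O=C1O[C@@H:5]2[C:6](C(F)(F)F)=[CH:2][C@H:1]1[C:9](Br)=[CH:4]2`

`O=c1o[cH:5][c:6](-c2ccccc2)[cH:2][cH:1]1.Br[C:9]#[CH:4]>>O=C1O[C@@H:5]2[C:6](c3ccccc3)=[CH:2][C@H:1]1[C:9](Br)=[CH:4]2`

The pair shown is made of two reactions of a single class: from left to right as drawn, a Diels-Alder reaction of a 2-pyrone with an alkyne each time.

In both the trifluoromethyl member and the phenyl member, the left-hand side holds a pyrone ring and the same alkyne, which bears bromine on C9 and hydrogen on C4. The pyrone ring runs from the carbonyl carbon through the ring oxygen to C5, C6, C2 and C1, and C1 is bonded back to the carbonyl carbon. The right-hand side of each reaction is one bicyclic molecule in which three bridges join C5 and C1: the ring oxygen with the carbonyl carbon, C6 with C2, and C4 with C9. Two bonds form in both reactions, C1-C9 and C5-C4, and no pair of bonded atoms comes apart. C1-C2 and C6-C5 drop to single bonds, and C2-C6 rises to a double bond. C9-C4, a triple bond on the left-hand side, is a double bond on the right-hand side.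

The one group that differs stands on C6: a trifluoromethyl group in the trifluoromethyl member, a phenyl group in the phenyl member. On the left-hand side, C6 is a pyrone ring atom bonded to C5 and C2. On the right-hand side the group stands on the same atom, now one end of the double bond C2-C6. C6 forms no new bond itself: its bonds to C2 and C5 change, it lies next to C5, an atom of the new bond C5-C4, and it lies further off from C1, with C2 between them.

A difference of 1.0 kcal/mol or less is too close to call; above that, the lower reaction energy is the more negative or less positive one; the four reaction energies are electronic energies, computed at B3LYP-D3(BJ)/def2-SVP; right-hand side less left-hand side, taken between the separate, relaxed molecules of the two sides: that is either member's reaction energy; the same structures, those optimised in the gas phase, are used in both media.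

In the gas phase the reaction energy of the trifluoromethyl member is -43.9 kcal/mol and that of the phenyl member -45.2 kcal/mol, so that the phenyl member lies 1.3 kcal/mol lower.

In a conductor-like polarizable continuum model of acetonitrile the trifluoromethyl member shows a reaction energy of -42.9 kcal/mol, the phenyl member one of -43.8 kcal/mol: too close to call, the difference being 0.9 kcal/mol.

On paper, the phenyl member's reaction forwards and the trifluoromethyl member's backwards add up to an exchange, whose energy is the phenyl member's reaction energy less the trifluoromethyl member's.

Putting the conductor-like model of acetonitrile in place of the gas phase shifts the trifluoromethyl member's reaction energy by +1.0 kcal/mol and the phenyl member's by +1.4 kcal/mol; with its sign, the difference is -1.3 kcal/mol before and -0.9 kcal/mol after the change, 0.4 kcal/mol apart.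

The count for this class covers 533 pairs built from 315 reactions: the median sizes are 2.0 kcal/mol for the shift of a reaction energy and 0.5 kcal/mol for the change of a difference; in eight pairs out of ten the change stays at 0.9 kcal/mol or less; of 414 pairs with a lower member in the gas phase, that member is still the lower in the conductor-like model of acetonitrile in 383, the other one in none, and the call is too close in 31; this pair is part of that count.

If the pair is a new one of this class, the difference in the conductor-like model of acetonitrile can be put equal to the one in the gas phase, a rule that is off by 0.9 kcal/mol or less eight times out of ten; the lower member stays the lower in 383 of 414 pairs that can be ranked; one reaction energy alone shifts by 2.0 kcal/mol in the median, at least double the 0.5 kcal/mol of a difference; the accuracy of the continuum model is not what these counts test.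

In this pair the difference changes by 0.4 kcal/mol, within the rule's 0.9 kcal/mol; the phenyl member lies lower in the gas phase, while in the conductor-like model of acetonitrile no lower member can be named.

How often such an estimate holds was counted on some computed cases of the class; for further cases it may hold less often.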